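`Cc1ccc(nc1)/C=N\Nc1nc[n:5]c2sc(C(C)(C)C)cc12.C=C[CH2:8][Br:3]`

The bonds at issue are N5-C8 and C8-Br3, in the reaction `Cc1ccc(nc1)/C=N\Nc1nc[n:5]c2sc(C(C)(C)C)cc12.C=C[CH2:8][Br:3]>>N(c1c2c(sc(c2)C(C)(C)C)[n+:5](cn1)[CH2:8]C=C)/N=C\c1ncc(C)cc1.[Br-:3]`. N5-C8 forms and C8-Br3 breaks in the same step. The change drawn is an SN2 attack on an alkyl halide by a pyridine-type nitrogen. N5 is a ring nitrogen of the substrate, bonded to two ring carbons and to no hydrogen. C8 is the methylene carbon of the allyl bromide, bonded to Br3 and to the carbon of the double bond. In the product N5 carries the allyl group and a formal positive charge, and Br3 is a bromide anion with no bond to carbon. The reactants are neutral; the products are a cation and an anion.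

How high is the barrier of this step? In which kind of energy is it quoted, and from which zero is it counted? Does the number stay put when either choice is changed?

Any answer needs a convention: barriers count from the isolated molecules, as gas-phase electronic energy, unless said otherwise. Both geometries and energies rest on a neural network potential named OrbMol v2. On this convention the step has a barrier of 26.6 kcal/mol, in electronic energy, above the isolated molecules. The path began from one initial conformer.

The next kind of energy to consider is free energy, which here includes a treatment of low modes. In the treatment after Grimme, the entropy of each vibration lies between that of a harmonic oscillator and that of a free rotor, the softer vibrations coming closer to the rotor, while zero-point energy and enthalpy stay harmonic. The same saddle point then carries a barrier of 39.8 kcal/mol, in free energy (low modes after Grimme, 298 K, 1 atm), above the isolated molecules. Free energy in place of electronic energy lifts the barrier measured from the separate molecules by 13.2 kcal/mol.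

Two partners offer a second zero beside the separated molecules. On that zero this step has a barrier of 33.1 kcal/mol, in electronic energy, above the complex of the two partners. From the complex of the two partners the electronic barrier is 6.5 kcal/mol higher than from the separate molecules. In free energy, that zero gives a barrier of 34.1 kcal/mol, in free energy, above the two partners' complex. The potential mimics ωB97M-V/def2-TZVPD.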